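`CC[C:9](C)=[C:4]=O.FC(F)[CH:6]=[O:2]>>CC[C@@:9]1(C)[C:4](=O)[O:2][C@H:6]1C(F)F`

`CC[C:9](C)=[C:4]=O.Fc1cc(F)cc([CH:6]=[O:2])c1>>CC[C@@:9]1(C)[C:4](=O)[O:2][C@H:6]1c1cc(F)cc(F)c1`

The two reactions drawn here belong to one class: read from left to right, each is a [2+2] cycloaddition of a ketene with a carbonyl compound to a beta-lactone.

The ketene is the same in both reactions: C9 carries an ethyl group and a methyl group and is double-bonded to C4, and C4 is double-bonded to its own oxygen. The partner is an aldehyde in both reactions, with one hydrogen on C6 and a double bond from C6 to O2. Two bonds form, and they are the same two in both members: C9-C6 and C4-O2. No bond is drawn as breaking. C9-C4 drops to a single bond, and C6-O2 drops to a single bond.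

The one group that changes is the third substituent on C6, so it sits directly on an atom that gains a bond. In the difluoromethyl member, that group is a single carbon bearing two fluorines and one hydrogen. In the 3,5-difluorophenyl member, it is a benzene ring joined to C6 through one ring carbon, and each of its two fluorines stands meta to that attachment carbon.

Each product has a four-membered ring. The ring runs C9, C4, O2, C6 and closes back on C9. C4 carries the exocyclic carbonyl oxygen, C9 carries the ethyl and methyl groups, and C6 carries its hydrogen and the varied group.

All barriers here are electronic energies in the gas phase; one set of geometries, from B3LYP-D3(BJ)/def2-SVP, serves both levels; which barrier is the lower is said only for gaps over 1.0 kcal/mol; the two barriers have one kind of zero: the separated molecules.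

The difluoromethyl member's barrier stands at 18.3 kcal/mol and the 3,5-difluorophenyl member's at 20.0 kcal/mol at B3LYP-D3(BJ)/def2-SVP, a gap of 1.7 kcal/mol with the difluoromethyl member as the lower.

The difluoromethyl member comes to a barrier of 20.5 kcal/mol at ωB97M-V/def2-TZVP, the 3,5-difluorophenyl member to one of 24.7 kcal/mol: the two lie 4.2 kcal/mol apart, and the difluoromethyl member has the lower barrier.

From B3LYP-D3(BJ)/def2-SVP to ωB97M-V/def2-TZVP the difluoromethyl member's barrier moves by +2.2 kcal/mol and the 3,5-difluorophenyl member's by +4.7 kcal/mol; the gap, the 3,5-difluorophenyl member's barrier less the difluoromethyl member's, goes from +1.7 kcal/mol to +4.2 kcal/mol: a move of 2.5 kcal/mol.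

Taking the counted pairs of the class together, 461 pairs of 357 reactions, a gap moves by 0.7 kcal/mol in the median where a barrier moves by 4.7 kcal/mol (sizes alone), and by 1.5 kcal/mol or less in eight pairs of ten; counted over the 338 pairs whose gap is called at B3LYP-D3(BJ)/def2-SVP: the same order at ωB97M-V/def2-TZVP in 306, the other order in 4, too close to call in 28; the count holds this pair too.

When a further pair of the class is taken up, the gap at ωB97M-V/def2-TZVP is estimated as the gap at B3LYP-D3(BJ)/def2-SVP, plus or minus 1.5 kcal/mol in eight cases of ten; a barrier by itself moves by 4.7 kcal/mol in the median, at least twice as far as a gap (0.7 kcal/mol); these numbers are on the change of level alone, not on how true either level is.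

With 2.5 kcal/mol, the move of this pair's gap lies beyond the 1.5 kcal/mol that eight of ten keep; the order of the two holds, with the difluoromethyl member the lower at B3LYP-D3(BJ)/def2-SVP as at ωB97M-V/def2-TZVP.

How often such an estimate holds was counted on some computed cases of the class; for further cases it may hold less often.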